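A: The forecaster saw this reaction as drawn: `COC(=O)[C:4]1=[C:8](C(F)(F)F)[CH2:9][C:5](=O)[O:6][CH2:2]1>>COC(=O)[C:4]([C:8](C(F)(F)F)=[CH2:9])=[CH2:2].O=[C:5]=[O:6]`. It saw which bonds change as well, along with the level and the medium. It saw no number of the calculation.

B: What can anyone read off those structures?

A: The reactant is a six-membered ring. Going round it we meet C2, O6, C5, C9, C8 and C4. C5 carries the carbonyl oxygen, C4 carries the ester group and C8 carries the trifluoromethyl group. The ring double bond joins C4 and C8. C9-C5 and C2-O6 break. C4-C2 rises to a double bond, C9-C8 rises to a double bond, and C8-C4 drops to a single bond. O6-C5 rises to a double bond in the carbon dioxide that leaves. As drawn, from left to right, this step is a retro-hetero-Diels-Alder loss of carbon dioxide from a 3,6-dihydro-2-pyranone to a diene.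

B: So what did the forecaster make of the height of that step?

A: The forecaster reasoned that the barrier would reflect the cost of breaking two sigma bonds. It reasoned that a six-electron transition state would repay only part of that cost.

B: And the geometry at the top? Which bond did it stretch further?

A: The forecaster expected the carbon-oxygen bond to stretch somewhat further than the carbon-carbon bond. It argued that the lone pairs of O6 and the adjacent carbonyl would make O6 a good leaving partner. It thought the trifluoromethyl group next to C9 would help the carbon-carbon bond loosen too. The forecaster pictured a central transition state roughly midway between the cyclic reactant and the separated products.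

B: Then to the energies. What frames them?

A: What follows is electronic energy at ωB97M-V/def2-TZVP on geometries from B3LYP-D3(BJ)/def2-SVP in the gas phase wherever nothing else is named, with each barrier counted from the reactant at its lowest located minimum. The step as a whole carries a -0.2 kcal/mol reaction energy in electronic energy between the separate, relaxed molecules of the two sides at ωB97M-V/def2-TZVP//B3LYP-D3(BJ)/def2-SVP in the gas phase.

B: And the climb to the saddle point?

A: For this step the calculation finds a barrier in electronic energy above the reactant at its lowest located minimum at ωB97M-V/def2-TZVP//B3LYP-D3(BJ)/def2-SVP in the gas phase that comes to 47.7 kcal/mol. The blind forecast of 38.0 kcal/mol for the barrier in electronic energy above the reactant at its lowest located minimum at ωB97M-V/def2-TZVP//B3LYP-D3(BJ)/def2-SVP in the gas phase came out 9.7 kcal/mol too low.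

B: Now the lengths, one bond at a time. Start with the carbon-carbon bond.

A: The optimised structures have C9-C5 measuring 1.52 Å at the reactant end of the path and C9-C5 measuring 1.88 Å at the transition state. The forecast of 2.12 Å for C9-C5 came out 0.24 Å too long.

B: The carbon-oxygen bond?

A: Here the structures show C2-O6 measuring 1.42 Å at the reactant end of the path and C2-O6 measuring 2.07 Å at the transition state. The forecast of 2.20 Å for C2-O6 came out 0.13 Å too long, which counts as a hit.

B: What do the bond orders add at the saddle point?

A: The charges are IAO charges and the bond orders are of Wiberg's kind, in the IAO basis, at B3LYP-D3(BJ)/def2-SVP. The bond order of C2-O6 at the transition state, 0.33, is smaller than that of C9-C5, 0.50. The other carbon bonds of the ring show a C9-C8 bond order of 1.37 at the transition state, a C4-C2 bond order of 1.43 and a C8-C4 bond order of 1.33. The leaving fragment has an O6-C5 bond order of 1.54.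

B: And the charges on the two atoms of the ring that leave with it?

A: The calculation places -0.32 e on O6 at the reactant end of the path and -0.39 e on O6 at the transition state. For the carbonyl carbon it places 0.52 e on C5 at the reactant end of the path and 0.55 e on C5 at the transition state.

B: How far have the two breaking bonds come, then?

A: C9-C5 has made 47% of its change in bond order. C2-O6 has made 66% of its change in bond order. On average the two breaking bonds stand at 56% of their change in bond order. The saddle point has a synchronicity of 0.84 at the transition state. The path runs in one stage. The blind forecast that the transition state would be central holds: this is a central transition state.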